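Two chlorine atoms sit on one reacting carbon, and a hydrogen and a quaternary carbon sit on the two ends of a triple bond, as drawn in `[Cl:2][C:1][Cl:5].CC(C)(c1ccc(Cl)cc1)[C:9]#[CH:4]>>CC(C)(c1ccc(Cl)cc1)[C:9]1=[CH:4][C@:1]1([Cl:2])[Cl:5]`.

As drawn, from left to right, this step is an addition of a singlet carbene to an alkyne (a cyclopropene forms).

What is the carbene partner? Its carbon, C1, carries Cl2 and Cl5 and no other atom. It has two bonds, and the drawing shows no formal charge on it.

What is the alkyne partner? It is a terminal alkyne, with C4 as its end carbon and C9 as its inner carbon. C4 carries one hydrogen. C9 carries the quaternary carbon, and that carbon bears two methyl groups and a para-chlorophenyl group.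

How do the two alkyne carbons differ? They differ in what they carry: C4 has a hydrogen, while C9 has a carbon with three further carbon substituents. The two methyl groups and the para-chlorophenyl group stand on that quaternary carbon, one atom away from C9, and none of their bonds changes as drawn.

Which bonds change as drawn? Two bonds form, C1-C4 and C1-C9, one from the carbene carbon to each alkyne carbon. C4-C9 is a triple bond in the alkyne and a double bond in the product. Both chlorine atoms stay on C1 in the drawing.

What is new in the product? A three-membered ring of C1, C4 and C9 is new. C1 now bears two ring bonds and Cl2 and Cl5, C4 keeps its hydrogen, and C9 keeps the quaternary carbon.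

The geometries come from B3LYP-D3(BJ)/def2-SVP; the barriers, electronic energies in the gas phase, count from the complex of the two partners.

The two molecules first bind to a complex that lies 5.2 kcal/mol below them at M06-2X/def2-TZVP; from the separated molecules the saddle point stands at 1.2 kcal/mol: the barriers here count from the complex, where the climb starts.

This step's barrier is 6.4 kcal/mol at M06-2X/def2-TZVP and 7.1 kcal/mol at ωB97M-V/def2-TZVP: it moves by +0.7 kcal/mol.

The 111 steps of its class computed alike show +0.9 kcal/mol in the median for that change, eight of ten between +0.4 kcal/mol and +1.6 kcal/mol: this step lies inside that span.

What to allow for on a next step of this class computed alike: 0.7 kcal/mol around the barrier at M06-2X/def2-TZVP with the class's median added, as in eight of ten or more of these steps.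

For this step too the sum came within the allowance: 7.3 kcal/mol, 0.2 kcal/mol from its barrier at ωB97M-V/def2-TZVP; with nothing added the two barriers lie 0.7 kcal/mol apart; this step is itself among the 111 steps counted.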